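`O=[N+]([O-])[C:9]1=[CH:1][C@@H:3]2O[C@H:5]1[CH:2]=[CH:4]2>>O=[N+]([O-])[c:9]1[cH:1][cH:3]o[cH:5]1.[CH:4]#[CH:2]`

`Fc1cc(F)cc([C:9]2=[CH:1][C@@H:3]3O[C@H:5]2[CH:2]=[CH:4]3)c1>>Fc1cc(F)cc(-[c:9]2[cH:1][cH:3]o[cH:5]2)c1.[CH:4]#[CH:2]`

Read from left to right, both reactions drawn here are of one class: each is a retro-Diels-Alder loss of an alkyne from a 7-oxanorbornadiene to a furan.

The bicyclic core is the same in the nitro member and in the 3,5-difluorophenyl member, and so are its atom labels. C3 and C5 are the bridgeheads, and the ring oxygen links them as a one-atom bridge. One two-carbon bridge joins C3 through C1 and C9 to C5, with a double bond between C1 and C9. The other joins C3 through C4 and C2 to C5, with a double bond between C2 and C4. In both reactions two bonds break, C3-C4 and C5-C2, and the bridge of C2 and C4 leaves as ethyne, with C2-C4 as its triple bond. The five-membered ring of C1, C9, C5, the oxygen and C3 remains as the furan. In the Kekulé form of that furan, C1-C9 drops to a single bond, while C3-C1 and C9-C5 rise to double bonds.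

The one group that differs stands on C9. In the nitro member it is a nitro group, bonded through its nitrogen, and in the 3,5-difluorophenyl member it is a difluorinated benzene ring, bonded through a ring carbon. C9 is an end of neither breaking bond. It is bonded directly to C5, an atom of the breaking C5-C2 bond, and it stands two bonds from C3, an atom of the breaking C3-C4 bond. The group stays on C9 in the furan product, on the ring carbon next to C5, and C5 is bonded to the oxygen.

One set of geometries, from B3LYP-D3(BJ)/def2-SVP, serves both levels; a gap is called only where it is larger than 1.0 kcal/mol; the zero of both barriers is the reactant at its lowest located minimum; the numbers compared are electronic energies in the gas phase.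

At B3LYP-D3(BJ)/def2-SVP the barrier is 35.5 kcal/mol for the nitro member and 36.8 kcal/mol for the 3,5-difluorophenyl member: the nitro member has the lower barrier, by 1.3 kcal/mol.

At B3LYP-D3(BJ)/def2-TZVP one finds a barrier of 34.0 kcal/mol for the nitro member and of 35.2 kcal/mol for the 3,5-difluorophenyl member: the two lie 1.2 kcal/mol apart, and the nitro member has the lower barrier.

Between B3LYP-D3(BJ)/def2-SVP and B3LYP-D3(BJ)/def2-TZVP the two barriers move by -1.5 kcal/mol (the nitro member) and -1.6 kcal/mol (the 3,5-difluorophenyl member); taken as the 3,5-difluorophenyl member's barrier less the nitro member's, the gap is +1.3 kcal/mol at B3LYP-D3(BJ)/def2-SVP and +1.2 kcal/mol at B3LYP-D3(BJ)/def2-TZVP, a move of 0.1 kcal/mol.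

For the 202 pairs counted in this class, which 157 reactions make up, barriers move by 1.6 kcal/mol in the median, gaps by 0.2 kcal/mol, each taken without its sign; in eight of ten pairs the gap moves by 0.4 kcal/mol at most; of the 95 pairs whose gap is called at B3LYP-D3(BJ)/def2-SVP, the order at B3LYP-D3(BJ)/def2-TZVP is the same in 87, the reverse in none and too close to call in 8; this pair is among those counted.

Where a further pair of the class comes in, carry the gap over from B3LYP-D3(BJ)/def2-SVP to B3LYP-D3(BJ)/def2-TZVP unchanged and allow 0.4 kcal/mol, which covers eight cases of ten; a barrier by itself moves by 1.6 kcal/mol in the median, at least twice as far as a gap (0.2 kcal/mol); how true either level is lies outside these numbers.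

For this pair the gap's move is 0.1 kcal/mol: within the 0.4 kcal/mol that covers eight cases of ten; the nitro member has the lower barrier at B3LYP-D3(BJ)/def2-SVP and at B3LYP-D3(BJ)/def2-TZVP alike: the order holds.

How often such an estimate holds was counted on some computed cases of the class; for further cases it may hold less often.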